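Take the step as drawn, and start with what stands on the reacting atoms: `O=C1CC[N+:4](=[CH2:3])[N-:9]1.COC(=O)C[C:7]#[CH:8]>>COC(=O)C[C:7]1=[CH:8][CH2:3][N:4]2CCC(=O)[N:9]21`. As drawn, from left to right, this step is a 1,3-dipolar cycloaddition of an azomethine imine to an alkyne.

What do you see on the left? The azomethine imine is a five-membered ring made of N4, N9, a carbonyl carbon and two methylene carbons. N4 bears the positive charge and a double bond to C3, a methylene carbon outside the ring. N9 bears the negative charge and is bonded to N4 and to the carbonyl carbon of the ring. And its partner? The alkyne is a terminal one: C8 bears a hydrogen, and C7 bears a methylene group that links it to a methyl ester. What stands on the right? One bicyclic product, two five-membered rings that share the N4-N9 bond, with no formal charge on N4 or N9. Which bonds are new? C3-C8 forms and N9-C7 forms, closing a new ring of C3, C8, C7, N9 and N4. Which are gone? No bond breaks outright as drawn: C3-N4 drops to a single bond, and C7-C8, triple on the left, is a double bond on the right.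

The two levels differ in how the energy is computed, not in the structures: the geometries are those of B3LYP-D3(BJ)/def2-SVP; electronic energies in the gas phase are used throughout; by reaction energy is meant the difference between the separate, relaxed molecules of the two sides. At B3LYP/def2-SVP this step's reaction energy is -56.8 kcal/mol; at B3LYP-D3(BJ)/def2-SVP it is -65.3 kcal/mol, a shift of -8.5 kcal/mol. Among the 137 steps counted for this class, the median shift is -7.9 kcal/mol and eight of ten fall between -9.4 kcal/mol and -6.8 kcal/mol; this step, one of those counted, lies inside that span. Given a further step of the class, the reaction energy at B3LYP-D3(BJ)/def2-SVP is estimated as the one at B3LYP/def2-SVP less 7.9 kcal/mol, with a margin of 1.5 kcal/mol, that span's farthest reach from its median; it is the shift's spread that the margin measures: how near either level comes to the true value is another matter. Applied to this step, the rule turns -56.8 kcal/mol into -64.7 kcal/mol (less 7.9 kcal/mol), against -65.3 kcal/mol at B3LYP-D3(BJ)/def2-SVP; the difference, 0.6 kcal/mol, is inside the margin.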